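Every bond survives the step in both molecules below, and the structure at the end has the same drawing as the structure at the start. The first molecule is `c1(Oc2ccc(cc2)NC(=O)c2cc3c(n(c2=O)-c2ccccc2)CCCC3=O)c[c:6]([NH:1][C:5]([CH2:3]C2CCN(C)CC2)=[O:4])ncc1`, case A, and the second is `c1[n:9][c:8]([NH:14][C:7](=[O:10])[c:11]2ccc(-c3ccc(cc3)C)[o:13]2)sc1[N+](=O)[O-]`, case B. The coordinates and energies stem from a neural network potential, OrbMol v2. In both drawings, the amide carbon holds a carbonyl oxygen and a carbon substituent, while the amide nitrogen holds a hydrogen and a carbon of an aromatic ring. The step, each time, is a turn around the carbon-nitrogen bond in an N-aryl amide. The substituents at the moving part differ. In case A, C5 carries the methylene carbon C3, which links the amide to a six-membered saturated ring containing a nitrogen with a methyl group. N1 carries C6 of a six-membered aromatic ring, and C6 is bonded to the ring nitrogen. In case B, C7 carries C11 of a five-membered furan ring, whose ring oxygen O13 is bonded to C11 and whose far side bears a methylphenyl group. N14 carries C8 of a five-membered thiazole ring, where C8 is bonded to both sulfur and N9, and a nitro group sits on the ring. The potential was trained to match ωB97M-V in def2-TZVPD. H1 and C6 of case A trade places: H1 is on the side of O4 at the start, C6 at the end. C5-N1 of case A is 1.38 Å at the start, 1.45 Å at the saddle and 1.37 Å at the end. C3-C5 of case A turns as well on the way, and N1-C6 of case A turns as well on the way. C8 and H14 of case B trade places: C8 is on the side of O10 at the start, H14 at the end. At the saddle point the dihedral angle O10-C7-N14-H14 of case B comes to 79°; it is about 180° at the start and about 15° at the end. At the start the torsion O10-C7-N14-C8 of case B is about 0°, at the saddle point -72°, at the end about -145°. At the transition state both groups on N14 of case B lean toward O10, one on each face of the carbonyl plane. C7-N14 of case B is 1.38 Å at the start, 1.45 Å at the saddle point and 1.40 Å at the end. At the saddle point the total of the bond angles around N14 of case B comes to about 355°; it is 360° at the start and 357° at the end. The tilt about N14-C8, counted from flat, of case B moves from about 0° through about 15° at the transition state to about 0°. At the saddle point the distance H14···O13 of case B comes to 3.2 Å; it is 2.3 Å at the start and 3.8 Å at the end. A single transition state was computed in each molecule, and more may exist. C7-C11 of case B is 1.46 Å at the start, 1.45 Å at the saddle point and 1.47 Å at the end. The zero is the starting minimum, with gas-phase electronic energy. The two paths cross a saddle point 11.7 kcal/mol above the start for case A and a saddle point 17.6 kcal/mol above the start for case B. A single starting conformer stands behind each barrier. The step of case A ends 2.9 kcal/mol above its start. The barrier of case B is 5.9 kcal/mol higher than that of case A. The end of case B lies 9.0 kcal/mol above the start, leaving 8.6 kcal/mol for the reverse step of case B. The molecules differ in more than the groups next to the axis.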